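`C[C:5](=[O:3])[N:8](C)[Si:6](C)(C)c1ccoc1>>C/[C:5]([O:3][Si:6](C)(C)c1ccoc1)=[N:8]\C`

`C[C:5](=[O:3])[N:8](C)[Si:6](C)(C)c1ccco1>>C/[C:5]([O:3][Si:6](C)(C)c1ccco1)=[N:8]\C`

The two reactions drawn here belong to one class: read from left to right, each is a 1,3-shift of a silyl group from nitrogen to oxygen.

In the 3-furyl member and the 2-furyl member alike, the starting molecule is an acetamide whose nitrogen, N8, carries one methyl group and one silicon atom, Si6. C5 is the carbonyl carbon: it holds a methyl group, a double bond to O3 and a single bond to N8. Si6 holds two methyl groups and a furan ring, a five-membered ring of four carbons and one oxygen. In both reactions Si6-O3 forms and Si6-N8 breaks, while C5-O3 drops to a single bond and N8-C5 rises to a double bond. The one changed group is the furyl group, and it stands directly on Si6, the atom that gains the bond to O3 and loses the bond to N8. The furan ring is joined to Si6 through a ring carbon. In the 3-furyl member, one other ring carbon lies between that carbon and the ring oxygen; in the 2-furyl member, that carbon is bonded directly to the ring oxygen. Each product is a silyl imidate, and its N8 and C5 each keep their methyl group.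

One set of geometries, from the gas phase, serves both media; either member's barrier starts from the reactant at its lowest located minimum; the barriers are told in electronic energy, all of them at B3LYP-D3(BJ)/def2-SVP; a gap is called only where it is larger than 1.0 kcal/mol.

For the 3-furyl member the barrier in the gas phase is 18.3 kcal/mol, for the 2-furyl member it is 17.1 kcal/mol, a gap of 1.2 kcal/mol with the 2-furyl member as the lower.

In a conductor-like polarizable continuum model of toluene the calculation gives 18.2 kcal/mol for the 3-furyl member and 17.1 kcal/mol for the 2-furyl member; the 2-furyl member's is the lower by 1.1 kcal/mol.

From the gas phase to the conductor-like model of toluene the 3-furyl member's barrier moves by -0.1 kcal/mol and the 2-furyl member's by 0.0 kcal/mol; with its sign, as the 2-furyl member's barrier less the 3-furyl member's, the gap reads -1.2 kcal/mol and then -1.1 kcal/mol: a move of 0.1 kcal/mol.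

Taking the counted pairs of the class together, 244 pairs of 171 reactions, a single barrier moves by a median of 0.4 kcal/mol, the gap of a pair by a median of 0.1 kcal/mol, signs left aside; eight of ten gaps keep within 0.3 kcal/mol; among the 162 pairs with a called gap in the gas phase the order is the same in the conductor-like model of toluene for 155, the other way round for none and too close to call for 7; the count holds this pair too.

Should a further pair of this class come up, what the gap is in the gas phase serves as the estimate in the conductor-like model of toluene, and 0.3 kcal/mol is what eight of ten keep within; a single barrier is another matter: its median move, 0.4 kcal/mol, is at least twice the gap's, 0.1 kcal/mol; these numbers leave aside how near the continuum model comes to the truth.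

This pair's own move of the gap, 0.1 kcal/mol, lies within the 0.3 kcal/mol of eight in ten; and the order stands: the lower barrier is the 2-furyl member's in the gas phase and in the conductor-like model of toluene.

How often such an estimate holds was counted on some computed cases of the class; for further cases it may hold less often.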